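Question: for the cycloaddition `CC[N+:2](=[CH2:1])[O-:9].C1[CH:4]=[CH:5]1>>CC[N:2]1[CH2:1][C@H:4]2C[C@H:5]2[O:9]1`, what is meant by the barrier, and how does its value depend on the way it is quoted?

Two bonds form, C1-C4 and O9-C5. They join the methylene carbon and the oxide oxygen of `[CH2:1]=[N+:2]([O-:9])CC` to the two alkene carbons of `[CH:5]1=[CH:4]C1`. C1-N2 drops to a single bond, and C4-C5 drops to a single bond as well. In the product `CC[N:2]1[CH2:1][C@H:4]2C[C@H:5]2[O:9]1` a ring of five atoms shares the C4-C5 edge with the ring of three carbons. At the transition state the reacting atoms form a ring of five atoms, and its shape is endo. There is one saddle point. How high does it lie, and how does the answer depend on the kind of energy and on the level of theory?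

A convention comes before any value: the level is ωB97M-V/def2-TZVP//B3LYP-D3(BJ)/def2-SVP in the gas phase and the energies are given in electronic energy, unless something else is named; a barrier is counted from the separated molecules. On that footing the calculation gives a barrier in electronic energy above the separated molecules at ωB97M-V/def2-TZVP//B3LYP-D3(BJ)/def2-SVP in the gas phase that comes to 6.5 kcal/mol.

Now the kind of energy, one correction at a time. With the vibrational ground state included, the same saddle point has a barrier in electronic energy with zero-point energy above the separated molecules at ωB97M-V/def2-TZVP//B3LYP-D3(BJ)/def2-SVP in the gas phase that comes to 7.9 kcal/mol. Thermal terms lead to a barrier in enthalpy above the separated molecules at ωB97M-V/def2-TZVP//B3LYP-D3(BJ)/def2-SVP in the gas phase that comes to 7.2 kcal/mol. The next quantity is a barrier in free energy (harmonic, 1 atm) above the separated molecules at ωB97M-V/def2-TZVP//B3LYP-D3(BJ)/def2-SVP in the gas phase that comes to 19.7 kcal/mol. Seen as a correction, going from electronic energy to free energy (harmonic, 1 atm) at B3LYP-D3(BJ)/def2-SVP in the gas phase raises the barrier, counted from the separated molecules, by 13.2 kcal/mol. What does the treatment of the low modes do? It yields a barrier in free energy (low modes after Grimme, 1 atm) above the separated molecules at ωB97M-V/def2-TZVP//B3LYP-D3(BJ)/def2-SVP in the gas phase that comes to 19.9 kcal/mol. The standard state of a free energy for dissolved species is the agreed reference concentration of one mole per litre for every species, in place of the reference pressure used for a gas. Quoted for that state, the step has a barrier in free energy (harmonic, 1 M) above the separated molecules at ωB97M-V/def2-TZVP//B3LYP-D3(BJ)/def2-SVP in the gas phase that comes to 17.8 kcal/mol. With both changes applied, the computed value is a barrier in free energy (low modes after Grimme, 1 M) above the separated molecules at ωB97M-V/def2-TZVP//B3LYP-D3(BJ)/def2-SVP in the gas phase that comes to 18.0 kcal/mol.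

Now the level of theory, with the geometries kept as they are. Side by side, the barrier in electronic energy above the separated molecules in the gas phase, always with the saddle point and the minima on both sides as optimised at B3LYP-D3(BJ)/def2-SVP, comes to 1.9 kcal/mol at B3LYP-D3(BJ)/def2-SVP, 7.8 kcal/mol at B3LYP/6-31G(d), 3.6 kcal/mol at M06-2X/6-31G(d), 8.0 kcal/mol at ωB97X-D/def2-TZVP and 6.5 kcal/mol at ωB97M-V/def2-TZVP. Each can be set against the level of the geometry itself. For one of them, in electronic energy in the gas phase, the change from B3LYP-D3(BJ)/def2-SVP to B3LYP/6-31G(d)//B3LYP-D3(BJ)/def2-SVP raises the barrier, counted from the separated molecules, by 5.9 kcal/mol. For another, in electronic energy in the gas phase, the change from B3LYP-D3(BJ)/def2-SVP to M06-2X/6-31G(d)//B3LYP-D3(BJ)/def2-SVP raises the barrier, counted from the separated molecules, by 1.7 kcal/mol. For a third, in electronic energy in the gas phase, the change from B3LYP-D3(BJ)/def2-SVP to ωB97X-D/def2-TZVP//B3LYP-D3(BJ)/def2-SVP raises the barrier, counted from the separated molecules, by 6.1 kcal/mol.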